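Bonds to break in `COC(=O)C[n:9]1[n:5][c:1](C)[o:6][c:4]1=O>>COC(=O)C[N-:9][N+:5]#[C:1]C.O=[C:4]=[O:6]`: C1-O6 and N9-C4, two in all, and no new bond has to be made.

Reading the structures: the reactant `COC(=O)C[n:9]1[n:5][c:1](C)[o:6][c:4]1=O` is a five-membered ring of two nitrogens, one oxygen and two carbons. One ring carbon carries a methyl group, the other a carbonyl oxygen, and one ring nitrogen carries a methylene joined to the ester group. Cut the two bonds and C4 leaves with O6 and its carbonyl oxygen as `O=[C:4]=[O:6]`, where C4-O6 rises to a double bond. The remainder is `C[C:1]#[N+:5][N-:9]CC(=O)OC`: the methyl group on C1, C1-N5 drawn as a triple bond, a positive formal charge on N5, a negative formal charge on N9, and the ester side chain still on N9.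

As drawn, from left to right, this step is a loss of carbon dioxide from a 1,3,4-oxadiazol-2(3H)-one to a nitrile imine.

The saddle point and the minima on both sides were optimised at B3LYP-D3(BJ)/def2-SVP, in the gas phase; each other level here is a single point on those structures. What does changing the level do to the barrier for this step? How high is the barrier at each level? And what is the reaction energy at each one?

Barriers are counted from the reactant at its lowest located minimum; unless something else is named they are given in electronic energy, in the gas phase, at B3LYP-D3(BJ)/def2-SVP.

Shifts go into my notes ahead of the barriers, one level at a time. Going from B3LYP-D3(BJ)/def2-SVP to B3LYP/6-31G(d)//B3LYP-D3(BJ)/def2-SVP, in electronic energy in the gas phase, moves the barrier, counted from the reactant at its lowest located minimum, by 0.9 kcal/mol, which counts as about the same. Next comes the dispersion term on its own: at B3LYP-D3(BJ)/def2-SVP, in electronic energy, the D3(BJ) dispersion term moves the barrier, counted from the reactant at its lowest located minimum, by 0.1 kcal/mol, which counts as about the same.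

Now the barriers themselves. For this one saddle point, keeping the structures of the saddle point and of the minima on both sides as B3LYP-D3(BJ)/def2-SVP gave them, the barrier in electronic energy above the reactant at its lowest located minimum in the gas phase is 53.3 kcal/mol at B3LYP-D3(BJ)/def2-SVP, 54.2 kcal/mol at B3LYP/6-31G(d) and 53.3 kcal/mol at B3LYP/def2-SVP.

Now the other end of the path, with the two product molecules apart. The step has a reaction energy in electronic energy between the separate, relaxed molecules of the two sides at B3LYP-D3(BJ)/def2-SVP in the gas phase that comes to 48.3 kcal/mol. Next on the list stands a reaction energy in electronic energy between the separate, relaxed molecules of the two sides at B3LYP/6-31G(d)//B3LYP-D3(BJ)/def2-SVP in the gas phase that comes to 44.7 kcal/mol. The remaining entry is a reaction energy in electronic energy between the separate, relaxed molecules of the two sides at B3LYP/def2-SVP//B3LYP-D3(BJ)/def2-SVP in the gas phase that comes to 44.2 kcal/mol.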